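Notes to self on the nitroalkene ring closure. The forecaster could see the drawn structures, the list of bonds that change, the method and the question asked; it had no energy, no length and no charge from the calculation. The whole step is `[CH:8]#[N+:7][CH2-:9].O=[N+]([O-])/[CH:6]=[CH:4]/C1CC1>>O=[N+]([O-])[C@H:6]1[CH2:9][N:7]=[CH:8][C@@H:4]1C1CC1`. For naming, partner A is `[CH:8]#[N+:7][CH2-:9]`, which bears N7, C8 and C9, and partner B is `O=[N+]([O-])/[CH:6]=[CH:4]/C1CC1`, which bears C4 and C6. Reading the drawing only: C8-C4 forms and C9-C6 forms, so a ring closes that holds C8, N7, C9, C6 and C4. The nitro group stays on C6 and the cyclopropyl group stays on C4.

Now the reasoning from structure alone. The forecaster reasoned that the nitro group would pull electron density away from the alkene and leave C4 as its electrophilic carbon. It thought that the filled frontier orbital of the ylide should be largest at C8. The forecaster concluded that the C8 to C4 contact should carry the main interaction, and that C9-C6 should stay the longer of the two contacts at the saddle point. In the forecaster's view the cyclopropyl group should not change this picture. The forecaster judged the match of a nucleophilic dipole with an electron-poor alkene to be excellent, so the climb from the complex was expected to be small. From a small climb and strong polarization it expected an early transition state.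

On to the optimised saddle point, geometry first. The stationary point has a single imaginary frequency of 315i cm-1. The contact between the ylide carbon and the carbon bearing cyclopropyl comes out as C8-C4 at 2.25 Å at the transition state. The forecast of 2.25 Å for C8-C4 was exactly right, which counts as a hit. At the methylene end the calculation finds C9-C6 at 2.70 Å. For this second contact, the forecast of 2.80 Å for C9-C6 was 0.10 Å too long, which counts as a hit. For reference, the closed ring has C8-C4 at 1.52 Å at the product end of the path and C9-C6 at 1.55 Å.

Next question: how far have the bonds come at that geometry? A convention is needed for this: by bond order is meant the Wiberg bond order in the IAO basis, by charge the IAO charge, at B3LYP-D3(BJ)/def2-SVP. With that in hand, C8-C4 has made 30% of its change in bond order at the transition state, and C9-C6 has made 15% of its change in bond order. On average the two forming bonds stand at 23% of their change in bond order. Regarding where the saddle point lies on the path, the blind forecast that the transition state would be early holds: the saddle point is early.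

The electron flow between the two molecules is worth writing down as well: partner A has given up 0.22 e of charge at the transition state. The orbital side of this is that the gap from the HOMO of partner A to the LUMO of partner B at B3LYP-D3(BJ)/def2-SVP, 3.5 eV, is smaller than the gap from the HOMO of partner B to the LUMO of partner A at B3LYP-D3(BJ)/def2-SVP, 7.2 eV.

Finally the energies, with the convention stated once: what follows is electronic energy at ωB97M-V/def2-TZVP on geometries from B3LYP-D3(BJ)/def2-SVP in the gas phase wherever nothing else is named, with each barrier counted from the complex of the two partners. The ring closure comes with a -68.5 kcal/mol reaction energy in electronic energy between the minima at the two ends of the path at ωB97M-V/def2-TZVP//B3LYP-D3(BJ)/def2-SVP in the gas phase. The climb to the saddle point is a barrier of 7.6 kcal/mol in electronic energy above the complex of the two partners at ωB97M-V/def2-TZVP//B3LYP-D3(BJ)/def2-SVP in the gas phase. As to that height, the blind forecast of 6.0 kcal/mol for the barrier in electronic energy above the complex of the two partners at ωB97M-V/def2-TZVP//B3LYP-D3(BJ)/def2-SVP in the gas phase was 1.6 kcal/mol too low, which counts as a hit.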